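Note for later, this step as drawn: `FC(F)(F)[C:3]#[N+:5][S-:2].C[C:4](c1cccnc1)=[CH2:6]>>C[C@@:4]1(c2cccnc2)[S:2][N:5]=[C:3](C(F)(F)F)[CH2:6]1`. On the left the trifluoromethyl group sits on C3, and C3 carries nothing else beyond its triple bond to N5. N5 bears the formal plus charge and is joined to S2, which bears the formal minus charge and ends the chain. In the other molecule C4 carries a methyl group and a pyridine ring, attached through the ring carbon meta to the ring nitrogen, and C4 is double-bonded to C6. C6 is a bare methylene end with two hydrogens. The step drawn here, read from left to right, is a 1,3-dipolar cycloaddition of a nitrile sulfide to an alkene.

Now the atoms. The chain of C3, N5 and S2 offers C3 at one end and S2 at the other, and the alkene offers C6 and C4. Two bonds form: C3-C6, joining the carbon with the trifluoromethyl group to the methylene end, and S2-C4, joining sulfur to the carbon with the methyl group and the pyridine ring. C6-C4 drops to a single bond. C3-N5, triple on the left, is drawn as a double bond on the right. The nitrogen-sulfur bond stays in place, and the formal charges on N5 and S2 are gone in the drawn product. What is new there is a five-membered ring of C4, S2, N5, C3 and C6. C3 now bears C6 beside its trifluoromethyl group, and C4 is a stereocentre bearing methyl, the pyridine ring, S2 and C6, drawn as one enantiomer.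

On geometries from B3LYP-D3(BJ)/def2-SVP throughout: electronic energies in the gas phase, with barriers from the complex of the two partners. Counted from the separated molecules this step's barrier at M06-2X/def2-TZVP is 4.7 kcal/mol: the two first bind to a complex 5.3 kcal/mol below them, and it is from that complex that the climb to the saddle point starts; so the barriers here count from it. Between M06-2X/def2-TZVP and ωB97M-V/def2-TZVP this step's barrier moves by +0.3 kcal/mol: from 10.0 kcal/mol to 10.3 kcal/mol. Its class, 667 steps computed alike, has a median of -0.9 kcal/mol for that change, with eight of ten from -1.5 kcal/mol to -0.3 kcal/mol: this step lies over the upper end of that span. What to allow for on a next step of this class computed alike: 0.6 kcal/mol around the barrier at M06-2X/def2-TZVP with the class's median added, as in eight of ten or more of these steps. On this step itself 10.0 kcal/mol with the median added gives 9.1 kcal/mol, 1.2 kcal/mol from the 10.3 kcal/mol at ωB97M-V/def2-TZVP: outside that allowance; with nothing added the two barriers lie 0.3 kcal/mol apart; this step is itself among the 667 steps counted.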